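`C[Si](C)(C)[N:8]=[N+:4]=[N-:1].CO/[CH:7]=[CH:5]/C`

What stays the same? The alkene, `C/[CH:5]=[CH:7]/OC`, is the partner in both reactions. C7 carries the methoxy group and C5 carries the methyl group. The azide chain runs N8, N4, N1 in both. Two bonds form in both: N8-C7 and N1-C5. The chain closes onto the alkene and leaves a ring of five atoms, as in `CO[C@@H:7]1[C@@H:5](C)[N:1]=[N:4][N:8]1[Si](C)(C)C` and `CO[C@H]1[C@H](C)N=NN1c1ccc(C(F)(F)F)cc1`.

Now the one change. The group on N8 differs. One member has trimethylsilyl, `C[Si](C)(C)[N:8]=[N+:4]=[N-:1]`. The other has 4-(trifluoromethyl)phenyl, `[N-:1]=[N+:4]=[N:8]c1ccc(C(F)(F)F)cc1`. I check where that group sits. It is attached directly to N8, and N8 takes on a new bond in this step. The change stands on a reacting atom. N1 sits at the other end of the chain.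

I have three questions. How high is the barrier in each member? What happens at N8-C7, the bond at the changed atom? Does anything reach N1-C5, at the other end?

Barrier, then. The level is ωB97M-V/def2-TZVP//B3LYP-D3(BJ)/def2-SVP in the gas phase and the energies are given in electronic energy, unless something else is named; a barrier is counted from the separated molecules. In the calculation, from the 4-(trifluoromethyl)phenyl member to the trimethylsilyl member the barrier in electronic energy above the separated molecules at ωB97M-V/def2-TZVP//B3LYP-D3(BJ)/def2-SVP in the gas phase goes up by 5.1 kcal/mol, from 18.4 kcal/mol to 23.5 kcal/mol.

Now the transition states. By bond order is meant the Wiberg bond order in the IAO basis, by charge the IAO charge, at B3LYP-D3(BJ)/def2-SVP. Where do they stand on the path? The transition state is early in both members.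

I go to the bond at the changed atom. Across the pair, N8-C7 at the transition state of the trimethylsilyl member, 2.17 Å, is shorter than that bond at the transition state of the 4-(trifluoromethyl)phenyl member, 2.31 Å. Same atom, now its charge. The charge on N8 at the transition state of the trimethylsilyl member, -0.48 e, is more negative than that at the transition state of the 4-(trifluoromethyl)phenyl member, -0.23 e.

Next, the other end of the chain. How does N1-C5 compare? N1-C5 at the transition state of the trimethylsilyl member, 2.09 Å, is longer than that bond at the transition state of the 4-(trifluoromethyl)phenyl member, 2.05 Å. Its nitrogen carries charge too: the charge on N1 at the transition state of the trimethylsilyl member, -0.21 e, is more negative than that at the transition state of the 4-(trifluoromethyl)phenyl member, -0.17 e. And its carbon? The charge on C5 at the transition state of the 4-(trifluoromethyl)phenyl member, -0.18 e, and that at the transition state of the trimethylsilyl member, -0.18 e, are about the same.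

Which of the two new bonds has come further within a member? I take the 4-(trifluoromethyl)phenyl member. N1-C5 is further along than N8-C7 at the transition state of the 4-(trifluoromethyl)phenyl member. In the optimised structure, N1-C5 at the transition state of the 4-(trifluoromethyl)phenyl member, 2.05 Å, is shorter than N8-C7, 2.31 Å. Turning to the other member, N1-C5 at the transition state of the trimethylsilyl member, 2.09 Å, is shorter than N8-C7, 2.17 Å.

Where does each step end? Both paths end in the ring, and in the calculation the reaction energy in electronic energy between the separate, relaxed molecules of the two sides at ωB97M-V/def2-TZVP//B3LYP-D3(BJ)/def2-SVP in the gas phase for the 4-(trifluoromethyl)phenyl member, -34.6 kcal/mol, is lower than that for the trimethylsilyl member, -28.1 kcal/mol.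

The calculation has one more pair of barriers: the barrier in electronic energy above the separated molecules at B3LYP-D3(BJ)/def2-SVP in the gas phase for the trimethylsilyl member, 17.0 kcal/mol, is higher than that for the 4-(trifluoromethyl)phenyl member, 11.5 kcal/mol.

Does the charge on N1 go along with the barrier in this pair?

In this pair the lower barrier in electronic energy above the separated molecules at ωB97M-V/def2-TZVP//B3LYP-D3(BJ)/def2-SVP in the gas phase goes with the less negative charge on N1 at the transition state.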